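The forecaster could see the structures and the list of bonds that change, but it could see no number of the calculation. The step as drawn is `COC[C@@H:5](C(=O)OC)[CH2:8][O:6][C:1](SC)=[S:9]>>COC[C:5](C(=O)OC)=[CH2:8].CS[C:1](=[O:6])[SH:9]`. As drawn, from left to right, this step is a Chugaev elimination.

What do the structures say? C5 carries H5, the ester group, a methoxymethyl arm and the methylene carbon C8. C8 is bonded through O6 to C1, and C1 bears the doubly bonded sulfur S9 and a methylthio group. The bond H5-S9 forms, while H5-C5 breaks and C8-O6 breaks. C5-C8 rises to a double bond, O6-C1 rises to a double bond, and C1-S9 drops to a single bond. The reacting atoms C5, H5, S9, C1, O6 and C8 form a ring of six atoms at the transition state, where the carbonyl of the ester on C5 is s-trans to the forming C5-C8 double bond.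

What should the barrier be? The forecaster reasoned that the ester on C5 would make H5 acidic. It reasoned that the sulfur should then pull H5 off with less trouble, and that the negative charge left at C5 would spread into the ester carbonyl. The forecaster argued that the new alkene would be conjugated with the same ester, and that the transition state should already benefit. The forecaster concluded that both effects should cut the barrier noticeably below that of a plain substrate without the ester.

What should the geometry be? The forecaster expected C8-O6 to be stretched and still unbroken. The forecaster pictured H5 between C5 and S9. It thought that an acidic H5 would not delay its transfer. It thought that the conjugated alkene would spare C8-O6 from running far ahead. The forecaster concluded that the transition state should be neither early nor late but central.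

What does the saddle point look like? The optimised structure has a single imaginary frequency of 831i cm-1. The path has a single stage.

Which bonds carry that motion? H5-C5 makes up 51% of the stretching of the three forming and breaking bonds in the imaginary mode, H5-S9 makes up 45% of the stretching of the three forming and breaking bonds in the imaginary mode, and C8-O6 makes up 3% of the stretching of the three forming and breaking bonds in the imaginary mode. Along the path H5-C5 and H5-S9 change together.

Where does the hydrogen stand? Toward S9 the structure has H5-S9 at 1.69 Å at the transition state, and the path ends with H5-S9 at 1.35 Å at the product end of the path. On the carbon side, the bond runs from H5-C5 at 1.10 Å at the reactant end of the path to H5-C5 at 1.32 Å at the transition state. The forecast of 1.38 Å for H5-C5 came out 0.06 Å too long, which counts as a hit.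

And the bond to the oxygen? In the calculation it runs from C8-O6 at 1.44 Å at the reactant end of the path to C8-O6 at 1.96 Å at the transition state. The forecast of 2.05 Å for C8-O6 came out 0.09 Å too long, which counts as a hit.

The next question concerns the bonding itself. By bond order is meant the Wiberg bond order in the IAO basis, by charge the IAO charge, at B3LYP-D3(BJ)/def2-SVP. The two bonds at H5 stand at an H5-C5 bond order of 0.46 at the transition state and an H5-S9 bond order of 0.43, and the bond to the oxygen has a C8-O6 bond order of 0.39. Around the rest of the ring the saddle point shows a C5-C8 bond order of 1.29, an O6-C1 bond order of 1.50 and a C1-S9 bond order of 1.28. How far have the three bonds come? H5-C5 has covered 48% of the way to its product bond order, H5-S9 has covered 44% of the way to its product bond order, and C8-O6 has covered 57% of the way to its product bond order. The three forming and breaking bonds have made 50% of their change in bond order on average, and the computed structure has a synchronicity of 0.93 at the transition state. The blind forecast that the transition state would be central holds: this is a central transition state.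

What remains is the energy. The level is ωB97M-V/def2-TZVP//B3LYP-D3(BJ)/def2-SVP in the gas phase and the energies are given in electronic energy, unless something else is named; a barrier is counted from the reactant at its lowest located minimum. For the whole step the calculation gives a 10.6 kcal/mol reaction energy in electronic energy between the separate, relaxed molecules of the two sides at ωB97M-V/def2-TZVP//B3LYP-D3(BJ)/def2-SVP in the gas phase. The climb to the saddle point comes out as a 41.1 kcal/mol barrier in electronic energy above the reactant at its lowest located minimum at ωB97M-V/def2-TZVP//B3LYP-D3(BJ)/def2-SVP in the gas phase. The blind forecast of 33.0 kcal/mol for the barrier in electronic energy above the reactant at its lowest located minimum at ωB97M-V/def2-TZVP//B3LYP-D3(BJ)/def2-SVP in the gas phase came out 8.1 kcal/mol too low.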